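`CC[N:7]=[N+:2]=[N-:8].C[C:3]#[C:6]C(F)F`

Let's begin with what you can see on the drawing alone. Which groups sit on the atoms that matter? On the azide, N7 carries the ethyl group, N2 in the middle bears the formal positive charge, and N8 at the far end bears the formal negative charge and no substituent. On the alkyne, C3 carries a methyl group and C6 carries the difluoromethyl group. Here is the whole step: `CC[N:7]=[N+:2]=[N-:8].C[C:3]#[C:6]C(F)F>>CC[n:7]1[n:2][n:8][c:6](C(F)F)[c:3]1C`.

As drawn, from left to right, this step is a 1,3-dipolar cycloaddition of an azide to an alkyne.

Two bonds form, N7-C3 and N8-C6. Read around the ring of the product and you pass five atoms: N7, N2, N8, C6 and C3.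

What would one expect from the structures alone? The forecaster reasoned that the azide would have to bend and the alkyne would have to distort. It expected both partners to give up some pi stabilization before the ring was complete. The forecaster judged that the methyl group would raise the alkyne orbital energy only slightly. It reasoned that the difluoromethyl group would narrow the orbital gap to the azide and help a little. The forecaster concluded that neither effect would be large. For the energy of the whole step, the forecaster reasoned that one pi bond of the alkyne and one of the azide would turn into two strong carbon-nitrogen bonds. It expected a clearly negative reaction energy, with the fluorinated group changing that very little.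

So what does the calculation give? Unless something else is named, an energy here is an electronic energy at ωB97M-V/def2-TZVP on geometries from B3LYP-D3(BJ)/def2-SVP in the gas phase, and a barrier is counted from the complex of the two partners.

For this step you get a barrier in electronic energy above the complex of the two partners at ωB97M-V/def2-TZVP//B3LYP-D3(BJ)/def2-SVP in the gas phase that comes to 23.4 kcal/mol. On the height of the climb, the blind forecast of 25.0 kcal/mol for the barrier in electronic energy above the complex of the two partners at ωB97M-V/def2-TZVP//B3LYP-D3(BJ)/def2-SVP in the gas phase came out 1.6 kcal/mol too high, which counts as a hit.

Now vary the level. The barrier in electronic energy above the complex of the two partners in the gas phase, always with the saddle point and the minima on both sides as optimised at B3LYP-D3(BJ)/def2-SVP, comes to 20.8 kcal/mol at B3LYP-D3(BJ)/def2-SVP, 21.4 kcal/mol at B3LYP/6-31G(d), 20.1 kcal/mol at B3LYP-D3(BJ)/6-31G(d), 23.9 kcal/mol at ωB97X-D/6-311+G(d,p) and 23.4 kcal/mol at ωB97M-V/def2-TZVP.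

Set each of these against the level of the geometries, one at a time. Going from B3LYP-D3(BJ)/def2-SVP to B3LYP/6-31G(d)//B3LYP-D3(BJ)/def2-SVP, in electronic energy in the gas phase, moves the barrier, counted from the complex of the two partners, by 0.6 kcal/mol, which counts as about the same. Next in the row, going from B3LYP-D3(BJ)/def2-SVP to B3LYP-D3(BJ)/6-31G(d)//B3LYP-D3(BJ)/def2-SVP, in electronic energy in the gas phase, moves the barrier, counted from the complex of the two partners, by 0.7 kcal/mol, which counts as about the same. Third, going from B3LYP-D3(BJ)/def2-SVP to ωB97X-D/6-311+G(d,p)//B3LYP-D3(BJ)/def2-SVP, in electronic energy in the gas phase, raises the barrier, counted from the complex of the two partners, by 3.1 kcal/mol.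

What happens when you leave the gas phase? Take one solvent with its two models: going from the gas phase to a conductor-like polarizable continuum model of acetonitrile at B3LYP-D3(BJ)/def2-SVP, in electronic energy, moves the barrier, counted from the complex of the two partners, by 0.7 kcal/mol, which counts as about the same, and going from the gas phase to the SMD (solvation model based on density) continuum model of acetonitrile at B3LYP-D3(BJ)/def2-SVP, in electronic energy, moves the barrier, counted from the complex of the two partners, by 0.9 kcal/mol, which counts as about the same. Take the other solvent the same way: going from the gas phase to a conductor-like polarizable continuum model of toluene at B3LYP-D3(BJ)/def2-SVP, in electronic energy, moves the barrier, counted from the complex of the two partners, by 0.3 kcal/mol, which counts as about the same, and going from the gas phase to the SMD (solvation model based on density) continuum model of toluene at B3LYP-D3(BJ)/def2-SVP, in electronic energy, moves the barrier, counted from the complex of the two partners, by 0.6 kcal/mol, which counts as about the same.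

Where does the step lead?

The path ends with a reaction energy of -70.6 kcal/mol in electronic energy between the minima at the two ends of the path at B3LYP-D3(BJ)/def2-SVP in the gas phase.

The same path has a reaction energy of -73.6 kcal/mol in electronic energy between the minima at the two ends of the path at ωB97M-V/def2-TZVP//B3LYP-D3(BJ)/def2-SVP in the gas phase.

The blind forecast of -58.0 kcal/mol for the reaction energy in electronic energy between the minima at the two ends of the path at ωB97M-V/def2-TZVP//B3LYP-D3(BJ)/def2-SVP in the gas phase came out 15.6 kcal/mol too high.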